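Question: for the step `CC(=O)C1=CC(=O)[CH:1]=[CH:8]C1=O.C[C:2](=[O:6])[O:7][OH:9]>>CC(=O)C1=CC(=O)[C@@H:1]2[C@H:8](C1=O)[O:9]2.C[C:2]([OH:6])=[O:7]`, how high is the barrier at each level of theory, and how far does each level stand from the level at which the geometry was found?

Answer: the bonds to be made are C1-O9, C8-O9 and H9-O6; the bonds to be broken are O9-H9 and O9-O7. O9 therefore changes partners: it loses O7 and H9 and gains C1 and C8.

As drawn, from left to right, this step is an epoxidation of an alkene by a peracid (the Prilezhaev reaction).

In the drawn structures, C1 and C8 are the two ends of a double bond in a six-membered ring, and each is joined to a ring carbonyl carbon. The same ring holds an acetyl group and a second carbon-carbon double bond, and both stand unchanged on the product side. C1-C8 drops to a single bond, and C1, C8 and O9 close a three-membered ring in the product. In the other partner, H9 passes to O6, C2-O6 drops to a single bond and O7-C2 rises to a double bond, which leaves `CC(=O)O`.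

The saddle point and the minima on both sides were optimised at B3LYP-D3(BJ)/def2-SVP, and every other level is a single point on those geometries. What, then, does this one saddle point cost at each level, and what do the two ends of the step differ by? Unless something else is named, barriers are counted from the separated molecules and given in electronic energy, in the gas phase, at B3LYP-D3(BJ)/def2-SVP.

The level of the geometry assigns the step a barrier that comes to 17.4 kcal/mol in electronic energy above the separated molecules at B3LYP-D3(BJ)/def2-SVP in the gas phase. The first single point changes the functional and keeps the basis set, and it assigns a barrier that comes to 20.4 kcal/mol in electronic energy above the separated molecules at PBE0-D3(BJ)/def2-SVP//B3LYP-D3(BJ)/def2-SVP in the gas phase. The next one keeps that functional and changes the basis set, which brings a barrier that comes to 22.6 kcal/mol in electronic energy above the separated molecules at PBE0-D3(BJ)/def2-TZVP//B3LYP-D3(BJ)/def2-SVP in the gas phase. The last one has another functional again, and the step then carries a barrier that comes to 33.7 kcal/mol in electronic energy above the separated molecules at M06-2X/def2-TZVP//B3LYP-D3(BJ)/def2-SVP in the gas phase.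

Now the two ends of the step. The level of the geometry assigns a -40.8 kcal/mol reaction energy in electronic energy between the separate, relaxed molecules of the two sides at B3LYP-D3(BJ)/def2-SVP in the gas phase. The first single point brings a -46.5 kcal/mol reaction energy in electronic energy between the separate, relaxed molecules of the two sides at PBE0-D3(BJ)/def2-SVP//B3LYP-D3(BJ)/def2-SVP in the gas phase. The second comes with a -44.4 kcal/mol reaction energy in electronic energy between the separate, relaxed molecules of the two sides at PBE0-D3(BJ)/def2-TZVP//B3LYP-D3(BJ)/def2-SVP in the gas phase. The third brings a -47.7 kcal/mol reaction energy in electronic energy between the separate, relaxed molecules of the two sides at M06-2X/def2-TZVP//B3LYP-D3(BJ)/def2-SVP in the gas phase.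

How far does each barrier stand from the level of the geometry? The levels come in the order used above. With B3LYP-D3(BJ)/def2-SVP as the reference, PBE0-D3(BJ)/def2-SVP//B3LYP-D3(BJ)/def2-SVP gives a barrier, counted from the separated molecules, that is 3.0 kcal/mol higher, in electronic energy in the gas phase. For the single point with the other basis set, with B3LYP-D3(BJ)/def2-SVP as the reference, PBE0-D3(BJ)/def2-TZVP//B3LYP-D3(BJ)/def2-SVP gives a barrier, counted from the separated molecules, that is 5.2 kcal/mol higher, in electronic energy in the gas phase. The remaining single point closes the series: with B3LYP-D3(BJ)/def2-SVP as the reference, M06-2X/def2-TZVP//B3LYP-D3(BJ)/def2-SVP gives a barrier, counted from the separated molecules, that is 16.3 kcal/mol higher, in electronic energy in the gas phase. Outside that comparison, ωB97M-V/def2-TZVP, which benchmarks usually find more accurate, gives this step a barrier of 29.1 kcal/mol on the same geometries.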